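`Fc1c(F)c(F)c(/[N:9]=[CH:2]/[CH:4]=[N+:8]=[N-:5])c(F)c1F`

Start with what sits at the reacting atoms, and you will find them at the two ends of a short chain. At one end stands N9, an imine nitrogen that carries a pentafluorophenyl ring. Its double bond runs to C2, which bears one hydrogen. C2 is joined by a single bond to C4, which also bears one hydrogen and carries the diazo group. In that group N8 is the inner nitrogen, with a formal positive charge, and N5 is the outer nitrogen, with a formal negative charge. Here is the reaction as drawn: `Fc1c(F)c(F)c(/[N:9]=[CH:2]/[CH:4]=[N+:8]=[N-:5])c(F)c1F>>Fc1c(F)c(F)c(-[n:9]2[n:5][n:8][cH:4][cH:2]2)c(F)c1F`. As drawn, from left to right, this step is a ring closure of an alpha-diazoimine to a 1,2,3-triazole.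

Which bond has to form? N9-N5 is the new bond, and it joins the imine nitrogen to the outer nitrogen of the diazo group. What do you get when those two ends meet? You get a five-membered ring of N9, C2, C4, N8 and N5, and the drawing of the product carries no formal charges. What does N9 bear now? It has three bonds: one to the pentafluorophenyl ring, one to C2 and one to N5. Write the new ring with localised bonds, and you can read off three more changes: N9-C2 drops to a single bond, C2-C4 rises to a double bond, and C4-N8 drops to a single bond.

Counted from the reactant at its lowest located minimum: electronic energies, gas phase, geometries from B3LYP-D3(BJ)/def2-SVP throughout. 7.4 kcal/mol at B3LYP-D3(BJ)/def2-SVP, 9.0 kcal/mol at B3LYP-D3(BJ)/def2-TZVP: this step's barrier moves by +1.6 kcal/mol between the two. In its class, 80 steps computed alike, the same change comes to +1.0 kcal/mol in the median and to between +0.5 kcal/mol and +1.3 kcal/mol in eight of ten: this step lies over the upper end of that span. For a next step of this class computed alike, add the class's median to its barrier at B3LYP-D3(BJ)/def2-SVP and allow 0.5 kcal/mol either way for the barrier at B3LYP-D3(BJ)/def2-TZVP: the sum lay that near in eight of ten or more of the steps counted. If nothing is added, this step's barrier at B3LYP-D3(BJ)/def2-SVP is 1.6 kcal/mol off the one at B3LYP-D3(BJ)/def2-TZVP; the sum with the median, 8.4 kcal/mol, is 0.6 kcal/mol off, outside the allowance. The 80 steps counted include this step.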